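The bonds to be made and broken are those of `C[CH2:6][CH:5](C=O)[CH2:2][CH3:8]>>C/[CH:6]=[CH:5]/C=O.[CH2:8]=[CH2:2].[H][H]`: H6-H8 forms, and C6-H6, C5-C2 and C8-H8 break. A class means here the same pattern of bonds that form, break or change their order, between the same elements; its members are steps of two public data sets, computed anew.

The reactant `C[CH2:6][CH:5](C=O)[CH2:2][CH3:8]` is a saturated aldehyde with a branched chain. C5 is the branch point: it carries the aldehyde group, one hydrogen and two ethyl groups, which are identical as drawn. One ethyl group is attached through C6, a methylene carbon that bears a methyl group and two hydrogens, H6 among them. The other is attached through C2, a methylene carbon bonded to C8, and C8 is the methyl carbon of that group, with H8 among its three hydrogens. The reacting atoms lie along one open chain in the reactant: H6 on C6, C6 on C5, C5 on C2, C2 on C8 and H8 on C8. The two hydrogens that leave stand at the two ends of this chain, one on each ethyl group. The aldehyde group and the methyl group on C6 stay attached, and no bond of theirs changes. One reactant molecule gives three product molecules in this step. At the saddle point the reacting atoms form a ring of six atoms.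

C6-C5 rises to a double bond in `C/[CH:6]=[CH:5]/C=O`, where C6 bears the methyl group and one hydrogen, C5 bears the aldehyde group and one hydrogen, and these two groups lie trans as drawn. C2-C8 rises to a double bond in ethene, `[CH2:8]=[CH2:2]`, with two hydrogens on each carbon. H8 and H6 leave as dihydrogen, `[H][H]`.

Geometries from B3LYP-D3(BJ)/def2-SVP; on them electronic energies in the gas phase, barriers from the minimum at the reactant end of the path. This step's barrier is 93.1 kcal/mol at M06-2X/def2-TZVP and 94.2 kcal/mol at ωB97M-V/def2-TZVP: it moves by +1.1 kcal/mol. For that change the class's median is +1.0 kcal/mol over 35 steps computed alike; eight of ten lie between -0.7 kcal/mol and +2.0 kcal/mol; this step lies inside that span. Add the class's median to a barrier at M06-2X/def2-TZVP: in eight of ten or more of these steps the sum lay within 1.7 kcal/mol of the barrier at ωB97M-V/def2-TZVP; on a next step of the class allow for as much. On this step itself 93.1 kcal/mol with the median added gives 94.1 kcal/mol, 0.1 kcal/mol from the 94.2 kcal/mol at ωB97M-V/def2-TZVP: within that allowance; taken as it is, the barrier at M06-2X/def2-TZVP misses that at ωB97M-V/def2-TZVP by 1.1 kcal/mol; this step is itself among the 35 steps counted.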